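`CCC[C:5]1=[C:9](C)[O:1][C:4](=[O:6])[C:7]1=[O:10]`

The reactant is a ring of five atoms, four carbons and one oxygen. C4 bears the carbonyl oxygen O6 and is bonded to the ring oxygen O1 and to C7. C7 bears a second carbonyl oxygen, O10. Next to C7 stands C5, which holds the propyl group. C5 is double-bonded to C9, which holds the methyl group and closes the ring through O1.

What becomes of these atoms? The step is drawn as `CCC[C:5]1=[C:9](C)[O:1][C:4](=[O:6])[C:7]1=[O:10]>>CCC[C:5]([C:9](C)=[O:1])=[C:7]=[O:10].[C-:4]#[O+:6]`. Two bonds break, O1-C4 and C4-C7, and C4 leaves the ring with O6 attached. The ring opens into a chain. O1-C9 rises to a double bond, C5-C9 drops to a single bond, C7-C5 rises to a double bond, and C4-O6 rises to a triple bond. The propyl group stays on C5 and the methyl group stays on C9. The step drawn here, read from left to right, is a loss of carbon monoxide from a furan-2,3-dione to an alpha-oxoketene.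

How high is the saddle point between these two ends, and what does such a figure stand for? Barriers are counted from the reactant at its lowest located minimum; unless something else is named they are given in electronic energy, in the gas phase, at ωB97M-V/def2-TZVP//B3LYP-D3(BJ)/def2-SVP. Counted this way, the calculation arrives at a barrier in electronic energy above the reactant at its lowest located minimum at ωB97M-V/def2-TZVP//B3LYP-D3(BJ)/def2-SVP in the gas phase that comes to 32.0 kcal/mol.

What do the vibrations of the molecule do to that figure? The same saddle point carries a barrier in electronic energy with zero-point energy above the reactant at its lowest located minimum at ωB97M-V/def2-TZVP//B3LYP-D3(BJ)/def2-SVP in the gas phase that comes to 29.2 kcal/mol. And what of the enthalpy? Here the step has a barrier in enthalpy above the reactant at its lowest located minimum at ωB97M-V/def2-TZVP//B3LYP-D3(BJ)/def2-SVP in the gas phase that comes to 29.9 kcal/mol. And the free energy? The calculation reaches a barrier in free energy (harmonic, 1 atm) above the reactant at its lowest located minimum at ωB97M-V/def2-TZVP//B3LYP-D3(BJ)/def2-SVP in the gas phase that comes to 28.2 kcal/mol.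

How are the soft vibrations handled? The treatment of low modes after Grimme gives each vibration an entropy between that of a harmonic oscillator and that of a free rotor, closer to the rotor the softer the vibration, while zero-point energy and enthalpy stay harmonic. With this treatment the step has a barrier in free energy (low modes after Grimme, 1 atm) above the reactant at its lowest located minimum at ωB97M-V/def2-TZVP//B3LYP-D3(BJ)/def2-SVP in the gas phase that comes to 28.3 kcal/mol.

Which figures belong to the other standard state? The harmonic treatment brings a barrier in free energy (harmonic, 1 M) above the reactant at its lowest located minimum at ωB97M-V/def2-TZVP//B3LYP-D3(BJ)/def2-SVP in the gas phase that comes to 28.2 kcal/mol. The treatment of low modes brings a barrier in free energy (low modes after Grimme, 1 M) above the reactant at its lowest located minimum at ωB97M-V/def2-TZVP//B3LYP-D3(BJ)/def2-SVP in the gas phase that comes to 28.3 kcal/mol.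

What do other levels of theory give on the same geometries? With the saddle point and the minima on both sides kept as optimised at B3LYP-D3(BJ)/def2-SVP, the barrier in electronic energy above the reactant at its lowest located minimum in the gas phase comes to 32.5 kcal/mol at B3LYP-D3(BJ)/def2-SVP, 30.9 kcal/mol at B3LYP-D3(BJ)/6-31G(d), 33.4 kcal/mol at ωB97X-D/6-311+G(d,p), 37.9 kcal/mol at ωB97X-D/def2-SVP and 32.0 kcal/mol at ωB97M-V/def2-TZVP.

How does each compare with the level of the geometries? The shifts come one by one. First, in electronic energy in the gas phase, the change from B3LYP-D3(BJ)/def2-SVP to B3LYP-D3(BJ)/6-31G(d)//B3LYP-D3(BJ)/def2-SVP lowers the barrier, counted from the reactant at its lowest located minimum, by 1.6 kcal/mol. Next, in electronic energy in the gas phase, the change from B3LYP-D3(BJ)/def2-SVP to ωB97X-D/6-311+G(d,p)//B3LYP-D3(BJ)/def2-SVP moves the barrier, counted from the reactant at its lowest located minimum, by 0.9 kcal/mol, which counts as about the same. Last, in electronic energy in the gas phase, the change from B3LYP-D3(BJ)/def2-SVP to ωB97X-D/def2-SVP//B3LYP-D3(BJ)/def2-SVP raises the barrier, counted from the reactant at its lowest located minimum, by 5.4 kcal/mol.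

Where does the step lead, once C4 and O6 have left as carbon monoxide? The path ends with a reaction energy of 22.4 kcal/mol in electronic energy between the minima at the two ends of the path at B3LYP-D3(BJ)/def2-SVP in the gas phase. The same path has a reaction energy of 16.1 kcal/mol in electronic energy between the minima at the two ends of the path at ωB97M-V/def2-TZVP//B3LYP-D3(BJ)/def2-SVP in the gas phase.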